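Reading the groups off the drawing: the ring carbon that bears chlorine also has one hydrogen, on one side its neighbour is the carbonyl carbon, and on the other side sits an alkene carbon carrying a phenyl ring with a trifluoromethyl group para to the attachment point. The step as drawn: `O=[C:6]1[CH:4]=[C:8](c2ccc(C(F)(F)F)cc2)[C@H:9]1Cl>>O=[C:6]=[CH:4]/[C:8](c1ccc(C(F)(F)F)cc1)=[CH:9]/Cl`.

As drawn, from left to right, this step is an electrocyclic ring opening of a cyclobutenone to a vinylketene.

The reactant's ring has four atoms, all of them carbon. By label, C6 is the carbonyl carbon, bonded to C4 and C9. C4 carries one hydrogen and is double-bonded to C8. C8 carries the aryl group and is bonded to C9. C9 carries the chlorine and one hydrogen, and it is drawn as a stereocentre.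

The product is an open chain: the carbonyl oxygen, C6, C4, C8 and C9 in a row, with the aryl ring as a branch on C8. C6 has double bonds on both sides, to the oxygen and to C4, and this is the ketene end of the molecule. At the other end, C9 is an alkene carbon with the chlorine and one hydrogen on it.

C6-C9 breaks, and that opens the ring. No new pair of atoms is joined. C6-C4 rises to a double bond. C8-C9 rises to a double bond. C4-C8 drops to a single bond.

One set of geometries, optimised at B3LYP-D3(BJ)/def2-SVP, serves both levels; the comparison is of electronic energies in the gas phase; reaction energies are differences between the reactant and the product, each at its lowest located minimum. The reaction energy of this step is 0.7 kcal/mol at B3LYP-D3(BJ)/def2-SVP, -1.4 kcal/mol at B3LYP-D3(BJ)/def2-TZVP, a shift of -2.1 kcal/mol; the two levels give the reaction energy opposite signs. Among the 919 steps counted for this class, the median shift is -1.8 kcal/mol and eight of ten fall between -2.9 kcal/mol and -0.7 kcal/mol; this step, one of those counted, lies inside that span. On a further step of the class, its reaction energy at B3LYP-D3(BJ)/def2-SVP less 1.8 kcal/mol stands for the one at B3LYP-D3(BJ)/def2-TZVP; 1.1 kcal/mol is the margin, as far as that span reaches from the median; what the margin covers is the shift's spread among the counted steps, not the error of either level. Worked on this step, 0.7 kcal/mol less 1.8 kcal/mol makes -1.1 kcal/mol; the calculation at B3LYP-D3(BJ)/def2-TZVP has -1.4 kcal/mol; the difference, 0.3 kcal/mol, is inside the margin.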